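What does it cost, in energy, to join the two molecules in front of you? Here is the reaction, with labels on the atoms that matter: `[CH:9]#[C:4]/C=C/[C@H]1O[C@@H]([C@H](O)[C@@H]1O)n1cnc2c(ncnc12)N.C1([N:8]=[N+:5]=[N-:1])CCCCC1>>c1nc2n(cnc2c(N)n1)[C@@H]1[C@H](O)[C@H](O)[C@H](O1)/C=C/[c:4]1[n:1][n:5][n:8]([cH:9]1)C1CCCCC1`.

As drawn, the step is a cycloaddition of an azide to a terminal alkyne that gives the 1,4-triazole.

Read the left side carefully. The substrate has a five-membered ring with one ring oxygen and two hydroxyl groups, and that ring carries a fused bicyclic base with an amino group. A carbon-carbon double bond links the ring to the alkyne. What sits on the reacting atoms? C4 carries that alkenyl chain, while C9 carries a hydrogen. Now the cyclohexyl azide: N8 carries the cyclohexyl ring, N5 has a formal plus charge, and N1 at the tip has a formal minus charge.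

Which bonds have to form? Compare the two sides: C9-N8 forms and C4-N1 forms, and a five-membered ring closes. Every atom of both molecules stays in the product. The reactants also show C9-C4 drawn as a triple bond, and N8-N5 and N5-N1 drawn as double bonds.

That leaves you with three questions. Do the two new bonds look alike at the saddle point? How much bonding do they carry there? And what remains of the bonds in the alkyne and the azide? OrbMol v2 (a neural network potential) supplied both geometries and energies. The potential approximates ωB97M-V/def2-TZVPD. Energies and geometries both carry a correction from a small network taught on related steps at the potential's target DFT level.

Take the lengths. C4-N1 in the transition state, 2.22 Å, is longer than C9-N8, 2.07 Å. Set them beside the new ring, with a C9-N8 separation of 1.35 Å at the product end of the path and C4-N1 measuring 1.36 Å at the product end of the path.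

How much bonding do those two contacts carry? You need a scale for that: Wiberg bond orders and charges were computed with GFN2-xTB. At the saddle point, the two forming bonds show a bond order of 0.28 for C9-N8 at the saddle and a bond order of 0.23 for C4-N1. Turn to the alkyne, where you find a bond order of 2.52 for C9-C4. In the azide you read a bond order of 1.47 for N8-N5 and a bond order of 2.10 for N5-N1.

Now for the energy, and the question we opened with. Gas-phase electronic energy is meant, counted from the isolated molecules. This step has a 20.0 kcal/mol barrier. And how do the two sides of the equation compare? The calculation puts them at a reaction energy that comes to -74.8 kcal/mol between the isolated, relaxed molecules of both sides. A single initial conformer underlies the barrier.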